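The step is drawn as `C1CC[S:8]CC1.C=CC[CH2:2][F:4]>>C=CC[CH2:2][S+:8]1CCCCC1.[F-:4]`. On the left, S8 is a ring member, and a methylene group stands on each side of it. The ring has six atoms, five of them carbon. C2 is a methylene end of an open chain: it carries F4 on one side and, on the other, a second methylene group that leads to a vinyl group. On the right, S8 bears a positive formal charge and three bonds to carbon, and F4 stands alone as a fluoride anion. Two bonds change, both at C2: S8-C2 forms and C2-F4 breaks. The vinyl group is the same on both sides of the arrow.

The step drawn here, read from left to right, is a bimolecular alkylation of a sulfide by an alkyl halide to a sulfonium salt.

Two neutral molecules stand on the left; a cation and an anion stand on the right. How high is the barrier between them? Which kind of energy is meant by that height, and from which zero is it counted? Does one saddle point carry one number, or several?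

As a reference, energies are given in electronic energy at ωB97M-V/def2-TZVP//B3LYP-D3(BJ)/ma-def2-SVP (with p functions on hydrogen) in a conductor-like polarizable continuum model of acetonitrile, unless something else is named, and a barrier is counted from the separated molecules; the geometries were optimised in that medium too. For the saddle point of this step the calculation finds a 33.5 kcal/mol barrier in electronic energy above the separated molecules at ωB97M-V/def2-TZVP//B3LYP-D3(BJ)/ma-def2-SVP (with p functions on hydrogen) in a conductor-like polarizable continuum model of acetonitrile.

Now the kinds of energy, one after another, each counted from the same zero. Zero-point energy enters next, and the saddle point stands at a 32.9 kcal/mol barrier in electronic energy with zero-point energy above the separated molecules at ωB97M-V/def2-TZVP//B3LYP-D3(BJ)/ma-def2-SVP (with p functions on hydrogen) in a conductor-like polarizable continuum model of acetonitrile. Enthalpy is the next kind, with a 33.3 kcal/mol barrier in enthalpy above the separated molecules at ωB97M-V/def2-TZVP//B3LYP-D3(BJ)/ma-def2-SVP (with p functions on hydrogen) in a conductor-like polarizable continuum model of acetonitrile. The harmonic treatment brings a 44.0 kcal/mol barrier in free energy (harmonic, 1 atm) above the separated molecules at ωB97M-V/def2-TZVP//B3LYP-D3(BJ)/ma-def2-SVP (with p functions on hydrogen) in a conductor-like polarizable continuum model of acetonitrile. The treatment of low modes brings a 45.4 kcal/mol barrier in free energy (low modes after Grimme, 1 atm) above the separated molecules at ωB97M-V/def2-TZVP//B3LYP-D3(BJ)/ma-def2-SVP (with p functions on hydrogen) in a conductor-like polarizable continuum model of acetonitrile.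

A standard state is the reference concentration assigned to each dissolved species, and a free energy is defined only once that reference is named. On the new reference, the harmonic treatment gives a 42.1 kcal/mol barrier in free energy (harmonic, 1 M) above the separated molecules at ωB97M-V/def2-TZVP//B3LYP-D3(BJ)/ma-def2-SVP (with p functions on hydrogen) in a conductor-like polarizable continuum model of acetonitrile. The low-mode treatment on that reference gives a 43.5 kcal/mol barrier in free energy (low modes after Grimme, 1 M) above the separated molecules at ωB97M-V/def2-TZVP//B3LYP-D3(BJ)/ma-def2-SVP (with p functions on hydrogen) in a conductor-like polarizable continuum model of acetonitrile.

All of these count from the separated molecules. The two partners also form a complex at the reactant end of the path, and that minimum offers a second zero. Counted from it, the calculation has a 36.2 kcal/mol barrier in electronic energy above the complex of the two partners at ωB97M-V/def2-TZVP//B3LYP-D3(BJ)/ma-def2-SVP (with p functions on hydrogen) in a conductor-like polarizable continuum model of acetonitrile. The low-mode treatment on the molar reference comes to a 36.0 kcal/mol barrier in free energy (low modes after Grimme, 1 M) above the complex of the two partners at ωB97M-V/def2-TZVP//B3LYP-D3(BJ)/ma-def2-SVP (with p functions on hydrogen) in a conductor-like polarizable continuum model of acetonitrile.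

How far apart do the two zeros lie? Counted from the complex of the two partners the barrier in electronic energy at B3LYP-D3(BJ)/ma-def2-SVP (with p functions on hydrogen) in a conductor-like polarizable continuum model of acetonitrile is 3.7 kcal/mol higher than counted from the separated molecules. One caution: in a basis of this size each partner borrows the other's basis functions once the two are close, which lowers the complex and the transition state by a few kcal/mol against the separated molecules (basis-set superposition).

Where does the step lead? The path has a 19.5 kcal/mol reaction energy in electronic energy between the minima at the two ends of the path at ωB97M-V/def2-TZVP//B3LYP-D3(BJ)/ma-def2-SVP (with p functions on hydrogen) in a conductor-like polarizable continuum model of acetonitrile. It also has an 11.4 kcal/mol reaction energy in electronic energy between the minima at the two ends of the path at B3LYP-D3(BJ)/ma-def2-SVP (with p functions on hydrogen) in a conductor-like polarizable continuum model of acetonitrile.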